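The forecaster's first thought on seeing the two structures is that a four-centre closure of two double bonds should be a costly way to make a ring. It reasoned that such a closure would lack the orbital help that a six-electron cycloaddition enjoys, and that the barrier should therefore stand above those of that family. Let us put the drawing on the board before we go on. The whole step is `C/[CH:2]=[CH:5]/N.N[CH:7]=[O:8]>>C[C@H:2]1[O:8][C@@H:7](N)[C@@H:5]1N`, and partner A is `C/[CH:2]=[CH:5]/N`, which bears C2 and C5, and partner B is `N[CH:7]=[O:8]`, which bears C7 and O8. C5 carries an amino group and C2 a methyl group; C7 carries the other amino group. C5-C7 forms and C2-O8 forms. C5-C2 drops to a single bond, and C7-O8 drops to a single bond. The product `C[C@H]1O[C@@H](N)[C@@H]1N` is a ring of three carbons and one oxygen.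

Now the rest of the reasoning. The forecaster argued that the amino group on C5 should push nucleophilic character onto C2, and that C7 would be the natural electrophile. It reasoned that the pairing as drawn, C2 to O8 and C5 to C7, would be the mismatched one. The forecaster thought the nitrogen on C7 would further dull the carbonyl carbon. The forecaster concluded that no well-stabilised charge-separated structure should be available, so that both partial bonds should grow evenly. It expected the carbon-carbon contact to be the longer of the two, because the two carbons would repel somewhat. It expected the oxygen to engage C2 a little sooner. The forecaster judged that the energy of reaction should be close to balance, so that the saddle point should sit midway along the path.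

We turn to the optimised saddle point, where the reacting atoms form a ring of four. We begin with the carbon-carbon contact, where we find C5-C7 at 2.03 Å at the transition state. The forecast of 2.18 Å for C5-C7 was 0.15 Å too long, which counts as a hit. For scale, the same pair of atoms ends as C5-C7 at 1.55 Å at the product end of the path. On the other side of the ring the geometry has C2-O8 at 1.94 Å at the transition state. For the oxygen contact, the forecast of 1.98 Å for C2-O8 was 0.04 Å too long, which counts as a hit. That bond finishes as C2-O8 at 1.44 Å at the product end of the path.

How far have the bonds come? A word on definitions: the bond orders are of Wiberg's kind, in the IAO basis and the charges are IAO charges, at B3LYP-D3(BJ)/def2-SVP. With that settled, C5-C7 has covered 44% of the way to its product bond order at the transition state, and C2-O8 has covered 40% of the way to its product bond order. Across the pair, on average the two forming bonds stand at 42% of their change in bond order. As to where the saddle point lies, the blind forecast that the transition state would be central holds: the saddle point is central. Following the path on either side of it, along the path C5-C7 and C2-O8 change together. The two old double bonds are caught at a bond order of 1.23 for C5-C2 at the transition state and a bond order of 1.21 for C7-O8. On the flow of charge between the two molecules, partner A has given up 0.09 e of charge at the transition state.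

What remains is the height. Our convention for energies: barriers are counted from the separated molecules; unless something else is named they are given in electronic energy, in the gas phase, at ωB97M-V/def2-TZVP//B3LYP-D3(BJ)/def2-SVP. We can split the climb at the level of the geometry. Bending the first molecule into its saddle-point shape costs an electronic distortion energy of partner A of 20.8 kcal/mol at B3LYP-D3(BJ)/def2-SVP in the gas phase. The second molecule needs an electronic distortion energy of partner B of 19.5 kcal/mol at B3LYP-D3(BJ)/def2-SVP in the gas phase. Between the two bent fragments the analysis puts an electronic interaction energy of 21.5 kcal/mol between the two distorted partners at the transition state at B3LYP-D3(BJ)/def2-SVP in the gas phase. At that same level the result is a barrier in electronic energy above the separated molecules at B3LYP-D3(BJ)/def2-SVP in the gas phase that comes to 61.7 kcal/mol. A second functional on the same geometry yields a barrier in electronic energy above the separated molecules at M06-2X/def2-TZVP//B3LYP-D3(BJ)/def2-SVP in the gas phase that comes to 63.8 kcal/mol. Our reference method returns a barrier in electronic energy above the separated molecules at ωB97M-V/def2-TZVP//B3LYP-D3(BJ)/def2-SVP in the gas phase that comes to 62.4 kcal/mol. Set against this number, the blind forecast of 39.0 kcal/mol for the barrier in electronic energy above the separated molecules at ωB97M-V/def2-TZVP//B3LYP-D3(BJ)/def2-SVP in the gas phase was 23.4 kcal/mol too low.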